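As drawn, `CC[C:4](=[CH2:6])[N-:3][N+:1]#[C:9]c1ccccc1>>CC[C:4]1=[N:3][N:1]=[C:9](c2ccccc2)[CH2:6]1` puts a phenyl group on C9 and an ethyl group on C4, while C6 is a methylene end bearing two hydrogens.

The step drawn here, read from left to right, is a 1,5-electrocyclisation of an N-vinyl nitrile imine.

The reactant `[CH2:6]=[C:4](CC)[N-:3][N+:1]#[C:9]c1ccccc1` is an open chain with two formal charges, negative on N3 and positive on N1, on two directly bonded nitrogen atoms. A triple bond joins C9 to N1, and a double bond joins C6 to C4. C9 and C6 stand at the two ends of the chain.

The product `CCC1=NN=C(c2ccccc2)C1` is a neutral five-membered ring with two adjacent nitrogen atoms.

One new bond appears on the product side: C9-C6, the bond that closes the ring. No bond between two atoms is lost outright. C4-C6 drops to a single bond, N3-C4 rises to a double bond, and the triple bond C9-N1 is drawn as a double bond in the product. The formal charges on N3 and N1 are gone on the product side.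

At C9, the reactant has two neighbours among the heavy atoms, N1 and the phenyl carbon, and C6 joins them as a third. C6 itself, drawn with a double bond on the left, has only single bonds on the right. C4, which bears the ethyl group, takes no part in the new bond, though both C4-C6 and N3-C4 change.

A single level serves throughout, B3LYP-D3(BJ)/def2-SVP in the gas phase, for geometries and harmonic frequencies too; the class is one in which one molecule becomes another; the two reaction energies told here are taken between the reactant and the product, each at its lowest located minimum, as the product side's energy less the reactant side's; 298.15 K, every species an ideal gas at 1 atm. The electronic reaction energy of this step, -40.3 kcal/mol, becomes -36.8 kcal/mol in free energy: the correction amounts to +3.5 kcal/mol. Of this correction +0.6 kcal/mol is zero-point energy and thermal enthalpy and +2.9 kcal/mol the entropy term. Leaving the class aside and counting all 14,077 computed steps in which one molecule becomes another, none larger than 26 non-hydrogen atoms, around a median of 0.0 kcal/mol, four in five of the corrections lie from -1.7 kcal/mol to +2.8 kcal/mol; for a step whose class is not counted, that gives: the electronic reaction energy as it stands, margin 2.8 kcal/mol. For the 133 steps counted in this class alone the correction has a median of +3.5 kcal/mol and spans +2.4 kcal/mol to +4.0 kcal/mol in four cases of five; this step's own correction lies inside that range. To estimate the reaction energy in free energy of a further step of this class, add 3.5 kcal/mol to its electronic reaction energy and allow 1.1 kcal/mol (how far that range reaches from its median); the margins told here describe the correction's spread, not the reaction energy's accuracy. This step by the coarser rule: -40.3 kcal/mol unchanged, against -36.8 kcal/mol from the calculation, a gap of 3.5 kcal/mol, outside that rule's margin of 2.8 kcal/mol. With the class's median, -40.3 kcal/mol plus 3.5 kcal/mol, the estimate for this step, -36.8 kcal/mol, meets the computed value to the tenth; here the class's rule comes nearer. This step's electronic reaction energy is better taken from ωB97M-V/def2-TZVP, which on the same geometries gives -51.6 kcal/mol.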